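`C[C:4]1=[CH:5][C:2](=O)[C@H:3]1C1CCCC1`

Notes to self, ring opening, atoms by label. C2-C3 has to break, C2-C5 rises to a double bond, C4-C3 rises to a double bond and C5-C4 drops to a single bond, all in `C[C:4]1=[CH:5][C:2](=O)[C@H:3]1C1CCCC1>>C/[C:4]([CH:5]=[C:2]=O)=[CH:3]/C1CCCC1`.

Reading the drawing: the left side is a four-membered ring with one ring double bond and a ketone oxygen. C2 carries that oxygen, C3 carries the cyclopentyl group and one hydrogen, C4 carries the methyl group, and C5 carries one hydrogen. C4 and C5 share the ring double bond. C3 is drawn with a defined configuration on the left, and the right side is drawn with a defined geometry at C4-C3. On the right, C2 holds two double bonds, one to oxygen and one to C5, and the open chain runs from C3 through C4 and C5 to C2. The methyl group, the cyclopentyl group and the oxygen stay on their atoms. No bond forms between atoms that were unbonded on the left: C2-C3 is the one bond that breaks, and the other three are changes of order between neighbours.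

The step drawn here, read from left to right, is an electrocyclic ring opening of a cyclobutenone to a vinylketene.

How many stages does the path have? The path has a single stage.

For all the numbers here, energies are given in electronic energy at B3LYP-D3(BJ)/def2-SVP in the gas phase, unless something else is named, and a barrier is counted from the minimum at the reactant end of the path. Also, bond orders are Wiberg bond orders in the IAO basis.

Now C2-C3, the bond that breaks. Where on the path does it get to the midpoint of its change? C2-C3 reaches half of its change at 48% of the stretch of the path in which the bonds change.

What length and bond order does C2-C3 show around there? 50% into the stretch of the path in which the bonds change, the electronic energy at B3LYP-D3(BJ)/def2-SVP in the gas phase stands at 29.1 kcal/mol above the minimum at the reactant end of the path; C2-C3 is 2.09 Å long (bond order 0.47).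

Where does the transition state lie? The transition state comes at 55% of the stretch of the path in which the bonds change, and judged by how far the bond changes have come, the transition state is central.

How high is the saddle point? Its height comes out as a barrier in electronic energy above the minimum at the reactant end of the path at B3LYP-D3(BJ)/def2-SVP in the gas phase that comes to 29.4 kcal/mol. Beside it stands a barrier in electronic energy above the minimum at the reactant end of the path at ωB97M-V/def2-TZVP//B3LYP-D3(BJ)/def2-SVP in the gas phase that comes to 32.1 kcal/mol.

Back to C2-C3: what length and bond order does it show beyond the saddle point? 97% into the stretch of the path in which the bonds change, the electronic energy at B3LYP-D3(BJ)/def2-SVP in the gas phase stands at 19.2 kcal/mol above the minimum at the reactant end of the path; C2-C3 is 2.52 Å long (bond order 0.11). At 97% of that stretch the path is not yet at its end: the energy there lies 19.3 kcal/mol above the minimum at the product end of the path. The calculation gives a -0.1 kcal/mol reaction energy in electronic energy between the minima at the two ends of the path at B3LYP-D3(BJ)/def2-SVP in the gas phase.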